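`[H]/N=[CH:7]/[NH:1][C:9](C)=[O:2]`

With O2-C7 to be made and N1-C7 to be broken in `[H]/N=[CH:7]/[NH:1][C:9](C)=[O:2]>>[H]/N=[CH:7]/[O:2]/[C:9](C)=[N:1]/[H]`, how far apart do two calculations place the barrier of this step, how does the step stand among its like, and what is to be allowed for on a next step of its class? What changes in this step is this: a carbon-oxygen bond forms, a carbon-nitrogen bond breaks, a carbon-nitrogen single bond becomes a double bond and a carbon-oxygen double bond becomes a single bond; the class of this step holds steps that start from one molecule, taken from two public data sets and computed anew, that share one pattern of such changes with it. Of a structure only the changing bonds, and which of them have an atom in common, decide on membership; 10 non-hydrogen atoms is the largest member's size. The reactant is an open chain in which N1 stands between two carbons, C7 and C9, and bears one hydrogen. C7 bears one hydrogen and a double bond to a further nitrogen, which itself bears a hydrogen. C9 bears a methyl group and the double bond to O2. C7, N1 and the further nitrogen form an amidine unit, while N1, C9 and O2 form an amide unit, with N1 shared by both. C7 is the atom that changes partners: N1-C7 breaks and O2-C7 forms in the same step, while C9-N1 rises to a double bond and C9-O2 drops to a single bond. At the saddle point the reacting atoms C7, N1, C9 and O2 form a ring of four atoms. In the product, O2 now bridges C7 and C9, and N1 bears C9 and one hydrogen. The geometries come from B3LYP-D3(BJ)/def2-SVP; the barriers, electronic energies in the gas phase, count from the minimum at the reactant end of the path. Between M06-2X/def2-TZVP and ωB97M-V/def2-TZVP this step's barrier moves by -1.9 kcal/mol: from 60.2 kcal/mol to 58.3 kcal/mol. The class's own record, 122 steps computed alike: a median move of -2.3 kcal/mol, eight of ten from -3.6 kcal/mol to -1.6 kcal/mol: this step lies inside that span. The barrier at ωB97M-V/def2-TZVP of a next step computed alike is estimated by its barrier at M06-2X/def2-TZVP with the class's median added, give or take 1.3 kcal/mol: the sum lay that near in eight of ten or more of the steps counted. If nothing is added, this step's barrier at M06-2X/def2-TZVP is 1.9 kcal/mol off the one at ωB97M-V/def2-TZVP; adding the median gives 57.9 kcal/mol and leaves 0.4 kcal/mol: within the allowance. This step is one of the 122 steps counted.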